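`C/[N:6]=[N+:8](\C)[N-:3]C1CC1.C1C[CH:2]=[CH:5]O1>>C[N:6]1[N:8](C)[N:3](C2CC2)[C@@H:2]2CCO[C@H:5]12`

`COC(=O)[N-:3]/[N+:8](C)=[N:6]/C.C1C[CH:2]=[CH:5]O1>>COC(=O)[N:3]1[N:8](C)[N:6](C)[C@@H:5]2OCC[C@H:2]12`

One class holds both reactions shown: taken from left to right as drawn, either one is a 1,3-dipolar cycloaddition of an azimine to an alkene.

The cyclopropyl member and the methoxycarbonyl member share their alkene and their chain of three nitrogen atoms. On the left-hand side of each stand two molecules. One is a five-membered ring with one oxygen atom and a double bond between C2 and C5, the oxygen being attached to C5. The other is an open chain, N6, N8 and N3, with a methyl group on N6 and another on N8. That chain is drawn with a double bond between N6 and N8, a positive formal charge on N8 and a negative one on N3. The right-hand side of each is a single molecule, in which a new five-membered ring of N6, N8, N3, C2 and C5 is fused to the oxygen ring and no formal charges remain. Two bonds form, N6-C5 and N3-C2. N6-N8 drops to a single bond, and C5-C2 drops to a single bond; no pair of atoms is parted altogether. The one changed group is the substituent on N3: a cyclopropyl group in the cyclopropyl member, a methoxycarbonyl group in the methoxycarbonyl member. On both sides it sits directly on N3, one of the atoms whose bonds change.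

Reaction energies are ranked with their signs, the more negative being the lower, and not ranked at 1.0 kcal/mol or less apart; the reaction energies compared are electronic ones, from the single level B3LYP-D3(BJ)/def2-SVP; right-hand side less left-hand side, taken between the separate, relaxed molecules of the two sides: that is either member's reaction energy; the four numbers rest on the structures optimised in the gas phase.

The reaction energies in the gas phase are -37.8 kcal/mol (the cyclopropyl member) and -49.0 kcal/mol (the methoxycarbonyl member); the difference comes to 11.2 kcal/mol, and the lower value belongs to the methoxycarbonyl member.

For the reaction energy in a conductor-like polarizable continuum model of toluene the calculation returns -35.8 kcal/mol for the cyclopropyl member and -45.1 kcal/mol for the methoxycarbonyl member, so that the methoxycarbonyl member lies 9.3 kcal/mol lower.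

The methoxycarbonyl member's reaction energy less the cyclopropyl member's equals the energy of an exchange on paper, in which the methoxycarbonyl member's reaction runs forwards and the cyclopropyl member's backwards.

Between the gas phase and the conductor-like model of toluene the shifts in reaction energy are +2.0 kcal/mol for the cyclopropyl member, +3.9 kcal/mol for the methoxycarbonyl member; with its sign, the difference is -11.2 kcal/mol before and -9.3 kcal/mol after the change, 1.9 kcal/mol apart.

From 214 reactions of this class 289 pairs were formed and counted: by size, reaction energies shift by 3.3 kcal/mol in the median and differences change by 0.5 kcal/mol; eight in ten differences change by no more than 0.9 kcal/mol; ranking is possible in the gas phase for 224 pairs: in the conductor-like model of toluene the ranking comes out the same in 207, opposite in none, too close to call in 17; this pair was itself counted.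

For one more pair from the class, take the difference as it stands in the gas phase and use that value in the conductor-like model of toluene: eight pairs out of ten stay within 0.9 kcal/mol; in 207 of the 224 ranked pairs the lower member stays the same; single reaction energies are shifted at least twice as much, 3.3 kcal/mol against 0.5 kcal/mol in the median; the counts compare one setting with the other and give no verdict on the continuum model.

Held against that rule, this pair's difference changes by 1.9 kcal/mol, outside the rule's 0.9 kcal/mol; in the gas phase as in the conductor-like model of toluene, the lower reaction energy belongs to the methoxycarbonyl member.

How often such an estimate holds was counted on some computed cases of the class; for further cases it may hold less often.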